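Which bonds change when this nitrile sulfide meets this cyclic ketone, and what reaction energy belongs to the step? Read off the drawing, the reaction is `FC(F)(F)[C:2]#[N+:5][S-:9].C1C[C:4](=[O:8])CCO1>>FC(F)(F)[C:2]1=[N:5][S:9][C:4]2(CCOCC2)[O:8]1`.

The step drawn here, read from left to right, is a 1,3-dipolar cycloaddition of a nitrile sulfide to a carbonyl group.

On the left, a trifluoromethyl group sits on C2, the carbon of the nitrile sulfide, and C2-N5 is drawn as a triple bond. N5 carries the formal positive charge and the terminal sulfur S9 the formal negative charge. The other molecule is a cyclic ketone: a six-membered ring with one ether oxygen. Its carbonyl carbon C4 is the ring atom opposite that oxygen, has a methylene group on each side, and holds O8 by a double bond. On the right stands one molecule, a spiro compound in which a five-membered ring and a six-membered ring share one carbon. That shared carbon is C4. Two new bonds appear: C2-O8 forms between the carbon end of the nitrile sulfide and the carbonyl oxygen, and S9-C4 forms between the sulfur end and the carbonyl carbon. The new ring runs C2, N5, S9, C4, O8. No pair of atoms is parted: O8-C4 drops to a single bond, and C2-N5 is drawn double on the right. The product carries no formal charges.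

In this class two molecules become one; a reaction energy here is the product side's energy less the reactant side's, taken between the separate, relaxed molecules of the two sides; everything here is at B3LYP-D3(BJ)/def2-SVP in the gas phase, the geometries and harmonic frequencies too. This step's reaction energy: -39.0 kcal/mol in electronic energy, -35.8 kcal/mol with zero-point energy; the correction is +3.2 kcal/mol. Joining two molecules into one turns part of their free motion into vibrations; each vibration holds zero-point energy even at absolute zero, and the product side carries more of that energy. Across all classes, over 22,029 computed steps in which two molecules become one (none larger than 28 non-hydrogen atoms), around a median of +4.5 kcal/mol, four in five of the corrections lie from +3.4 kcal/mol to +5.6 kcal/mol; where no class is known, add 4.5 kcal/mol to the electronic reaction energy and keep a margin of 1.1 kcal/mol. That count is mostly of cycloadditions, though, and a whole class of any kind can lie outside its margin. Set apart as this class, 63 counted steps show a median correction of +3.7 kcal/mol, with +3.1 kcal/mol to +4.6 kcal/mol for four in five; this step's own correction lies inside that range. To estimate the reaction energy with zero-point energy of a further step of this class, add 3.7 kcal/mol to its electronic reaction energy and allow 0.9 kcal/mol, that range's farthest reach from its median; what the margin covers is the correction's spread, not the error of a reaction energy. For this step the count of molecules alone leads to -34.5 kcal/mol, the calculation to -35.8 kcal/mol: a gap of 1.3 kcal/mol, outside the count's margin of 1.1 kcal/mol. By the class's median, -39.0 kcal/mol plus 3.7 kcal/mol, the estimate for this step is -35.3 kcal/mol: a gap of 0.5 kcal/mol to the computed -35.8 kcal/mol, inside the class's margin of 0.9 kcal/mol; of the two the class's rule lands nearer. With the geometries unchanged, a better level, ωB97M-V/def2-TZVP, gives this step an electronic reaction energy of -47.8 kcal/mol.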